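Let us begin at the reactant end of the path, with the two molecules on the board and every bond as drawn. The step in front of us is `FC(F)(F)[C:5]#[N+:6][S-:7].CO[C@@H](C)[CH:3]=[O:4]>>CO[C@@H](C)[C@H:3]1[S:7][N:6]=[C:5](C(F)(F)F)[O:4]1`.

Take the left-hand molecule. A trifluoromethyl group is attached to C5, C5 is triply bonded to N6, and N6 carries S7 at the end of the chain. N6 bears the formal positive charge and S7 the formal negative charge. In the other molecule C3 and O4 make up the carbonyl group; C3 carries one hydrogen and is joined to a stereocentre bearing a methoxy group and a methyl group.

Now the right-hand side. The product is a five-membered ring that holds one sulfur, one nitrogen, one oxygen and two carbons. Walking round it, we meet C3, S7, N6, C5 and O4, and O4 is joined back to C3. Two bonds form, C5-O4 and S7-C3. In the same step O4-C3 drops to a single bond, and C5-N6 is drawn triple on the left and double on the right. The trifluoromethyl group stays on C5, and the stereocentre with its methoxy group stays on C3.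

The step drawn here, read from left to right, is a 1,3-dipolar cycloaddition of a nitrile sulfide to a carbonyl group.

We fix two conventions for the walk along the path. Unless something else is named, an energy here is an electronic energy at B3LYP-D3(BJ)/def2-SVP in the gas phase, and a barrier is counted from the complex of the two partners. The bond orders are of Wiberg's kind, in the IAO basis. The path runs in one stage.

We now walk from the reactant end and keep our eyes on the pairs that end up bonded, C5 with O4 and S7 with C3. 26% into the stretch of the path in which the bonds change, the electronic energy at B3LYP-D3(BJ)/def2-SVP in the gas phase stands at 7.2 kcal/mol above the complex of the two partners; C5-O4 is 2.18 Å long (bond order 0.13), S7-C3 is 2.76 Å long (0.18).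

Where does the transition state lie on this stretch? The transition state comes at 42% of the stretch of the path in which the bonds change. How high is the barrier there? The calculation gives a barrier in electronic energy above the complex of the two partners at B3LYP-D3(BJ)/def2-SVP in the gas phase that comes to 8.9 kcal/mol. Right beside it stands a barrier in electronic energy above the complex of the two partners at ωB97M-V/def2-TZVP//B3LYP-D3(BJ)/def2-SVP in the gas phase that comes to 8.6 kcal/mol. How far have the two forming bonds come at the transition state? The two forming bonds have made 29% of their change in bond order at the transition state, on average: by that measure (under 40% early, over 60% late) it is early; where it lies on the way, in per cent of the stretch, is another measure.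

Then we return to C5-O4 and S7-C3, the two bonds that the ring needs. 75% into the stretch of the path in which the bonds change, the electronic energy at B3LYP-D3(BJ)/def2-SVP in the gas phase stands at 7.5 kcal/mol below the complex of the two partners; C5-O4 is 1.53 Å long (bond order 0.83), S7-C3 is 2.37 Å long (0.70).

At 75% of that stretch the path is not yet at its end: the energy there lies 25.6 kcal/mol above the minimum at the product end of the path. The calculation finds a reaction energy in electronic energy between the minima at the two ends of the path at B3LYP-D3(BJ)/def2-SVP in the gas phase that comes to -33.1 kcal/mol. For steps of this kind the more reliable ωB97M-V/def2-TZVP puts the reaction energy about 13 kcal/mol lower than B3LYP-D3(BJ)/def2-SVP does, which would make it about -46 kcal/mol for this step.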